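What is the barrier of the step `[Cl:6][c:8]1nc2c(cccc2)cc1[C@@H](OCc1onc(-c2ccc(OC)c(c2)OC)c1)c1sccc1.[c:3]1(ccc(F)cc1)[O-:5]>>c1c2c(n[c:8](c([C@H](c3sccc3)OCc3onc(-c4cc(OC)c(cc4)OC)c3)c2)[O:5][c:3]2ccc(F)cc2)ccc1.[Cl-:6]`, and what lengths do C8-O5 and C8-Cl6 have at its transition state?

The forecaster could see the structures, the bonds that change, the level, the medium and what was asked; it could see no number of the calculation. In the substrate, Cl6 is bonded to C8, and C8 is also bonded to the ring nitrogen of a fused ring system. The other ring neighbour of C8 bears a branched ether with a thienyl group. The 4-fluorophenoxide carries its formal negative charge on O5. As drawn, C8-O5 forms, C8-Cl6 breaks, and chloride is the second product. The step is an attack by an anionic nucleophile on an aromatic carbon that carries a halogen.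

The forecaster reasoned that the ring nitrogen could take up negative charge as O5 adds. It expected the fused benzo ring to spread this charge further and C8 to be reasonably activated. The forecaster thought the neighbouring ether would add no real electronic activation. It expected the two partners to be fairly well bound through ion-dipole contacts. Reaching the transition state should give up part of this binding and disturb the ring. The forecaster inferred its figure for the barrier from these costs. It reasoned that chloride would leave readily and that a single displacement was likely. Phenoxide was thought to be a fairly weak nucleophile, so O5 should be substantially bonded to C8 at the saddle, though well stretched. The forecaster expected C8-Cl6 to be clearly lengthened there too.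

OrbMol v2 (a neural network potential) provided both geometries and energies. Energies are gas-phase free energy (low modes after Grimme, 1 atm and 298 K), measured from the complex of the two partners, except where stated. GFN2-xTB supplied both the charges and the Wiberg bond orders.

The height of the step comes first, and the calculation yields a barrier that comes to 9.2 kcal/mol. The blind guess of 17.0 kcal/mol for the barrier turned out 7.8 kcal/mol too high. For the step as a whole, the computed figure is a -29.8 kcal/mol reaction energy from one end of the path to the other, where the products stay together as one complex. One starting conformer stands behind the barrier.

Now the bond to oxygen. The product has C8-O5 measuring 1.35 Å in the path's last minimum. The saddle point shows a bond order of 0.47 for C8-O5 at the saddle point, with C8-O5 of length 1.82 Å at the transition state. The forecast of 1.83 Å for C8-O5 came out 0.01 Å too long. The other bond of the oxygen carries a bond order of 1.20 for C3-O5.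

Last comes the bond to chlorine. The substrate has C8-Cl6 of length 1.74 Å in the path's first minimum. The computed saddle point shows a bond order of 0.86 for C8-Cl6 at the transition state, with C8-Cl6 of length 1.82 Å at the saddle point. The forecast of 2.05 Å for C8-Cl6 came out 0.23 Å too long. The potential was trained to match ωB97M-V with def2-TZVPD. To agree with DFT on steps of this kind, the energy of the saddle point was lowered by three tenths of a kcal/mol.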